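`c1(c2nc(-c3cnc(C)nc3)n(c2ncn1)CC)O[C@H]1C[CH2:1][N:4]([CH2:3]1)[C:5]([N:2]1[CH2:7]C(C1)OC)=[O:6]`

Two rings sit on the urea carbonyl at C5. On one side is a pyrrolidine, whose nitrogen N4 is flanked by the ring carbons C1 and C3. On the other is an azetidine, whose nitrogen N2 bonds to C7 and carries a methoxy group on the far ring carbon. C3 leads straight to the pyrrolidine carbon bearing an ether oxygen, while C1 reaches it through one further ring carbon. That oxygen ties the pyrrolidine to a purine core, which has an ethyl group on an imidazole nitrogen and a methylpyrimidine on the neighbouring carbon. Here is the whole molecule, `c1(c2nc(-c3cnc(C)nc3)n(c2ncn1)CC)O[C@H]1C[CH2:1][N:4]([CH2:3]1)[C:5]([N:2]1[CH2:7]C(C1)OC)=[O:6]`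

No bond forms or breaks: this is a turn about the carbon-nitrogen bond of a urea. I read each flanking carbon against O6, the carbonyl oxygen. The neural network potential OrbMol v2 gave structures and energies. Four things are worth asking of the drawing. Which flanking carbon faces O6 at each end? What happens to N4 and to C5-N4 during the turn? Does the azetidine side stay still? And what does the whole motion cost?

C1 and C3 trade places: C1 is on the side of O6 in the starting form, C3 in the final form. The dihedral angle O6-C5-N4-C1 passes from about -5° through 58° at the top of the barrier to about 150°. The torsion O6-C5-N4-C3 moves from about -155° in the starting form to -59° at the top of the barrier and to about 10° in the final form. At the top of the barrier both groups on N4 lean toward O6, one on each face of the carbonyl plane. C5-N4 runs from 1.37 Å in the starting form to 1.44 Å at the top of the barrier and to 1.38 Å in the final form. The total of the bond angles around N4 is 354° in the starting form, about 330° at the top of the barrier and 350° in the final form. C5-N2 turns as well on the way. The tilt about C5-N2, counted from flat, is about 45° in the starting form, about 15° at the top of the barrier and about 45° in the final form. On the figures, I keep one caveat in view. OrbMol v2 aims to copy ωB97M-V/def2-TZVPD. C5-N2 goes from 1.38 Å through 1.34 Å at the top of the barrier to 1.38 Å.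

Gas-phase electronic energy is meant, measured from the starting minimum, if nothing else is said. The pyrrolidine turn costs a 10.3 kcal/mol barrier in electronic energy. The path was followed from a single starting conformer. The same climb carries 10.1 kcal/mol as the free energy of activation at 298 K and one atmosphere (Grimme's treatment of low modes). Only one of the two paths over the top was followed. Now compare the two ends of the turn. The end minus the start is 0.6 kcal/mol in electronic energy, too little to call one the lower. In free energy at 298 K the end lies at 0.7 kcal/mol against the start.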